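Exam question: for the step `C/[N+:1]([CH2-:9])=[CH:4]/[C:8](C)=O.C1COC([C:2]#[CH:7])O1>>C[N:1]1[CH2:9][CH:7]=[C:2](C2OCCO2)[C@@H:4]1[C:8](C)=O`, how high is the barrier and what does the transition state look like?

The forecaster saw only the structures, the bonds that change, the level, the medium and what was asked; it saw no number of the calculation. The step drawn here, read from left to right, is a 1,3-dipolar cycloaddition of an azomethine ylide to an alkyne. Partner A is `[CH2-:9]/[N+:1](C)=[CH:4]\[C:8](C)=O`, which bears N1, C4, C8 and C9, and partner B is `[CH:7]#[C:2]C1OCCO1`, which bears C2 and C7.

The structures can be read directly. In partner A, N1 carries a methyl group and a formal positive charge. It is bonded to C9, a methylene end with a formal negative charge, and double-bonded to C4. C4 holds one hydrogen and the acetyl group, whose carbonyl carbon is C8. In partner B, C2 and C7 are joined by a triple bond. C7 is the terminal carbon, and C2 bears the dioxolane ring. Two bonds form, C4-C2 and C9-C7. The product as drawn holds a five-membered ring with one nitrogen.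

The forecaster reasoned that the two ends of partner A were very different, so the bond formation should be markedly uneven. The forecaster reasoned that C9 would bear most of the negative charge, while the acetyl group would pull density away from C4; the premise about C9 is probably mistaken, since in such an ylide the negative charge lies mainly on the acetyl oxygen and C4. C7 should be the open end of the alkyne, whereas the group on C2 should be weakly withdrawing. On the forecaster's premise, electron flow should therefore run mainly from C9 into C7. The forecaster expected C9-C7 to be clearly the shorter forming bond at the transition state, and it expected C4-C2 to be noticeably longer. The forecaster judged the ylide a reactive dipole and the alkyne a decent partner. The forecaster reasoned that two new sigma bonds and a ring would make the step strongly downhill. Such a step should pass through an early transition state, with long forming bonds and reactants still recognizable. The forecaster inferred a value for the barrier above the complex of the two partners from all this.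

Now to the calculation, and to the geometry. The optimised transition state, with the acetyl carbonyl group s-cis to the reacting N1-C4 double bond, has a single imaginary frequency of 321i cm-1. On the side of the acetyl group the computed structure has a C4-C2 distance of 2.54 Å at the transition state, and the forecast of 2.62 Å for C4-C2 was 0.08 Å too long, which counts as a hit. On the side of the terminal carbon the distance is a C9-C7 distance of 2.33 Å; the forecast of 2.22 Å for C9-C7 was 0.11 Å too short, which counts as a hit. Side by side, C9-C7 at the transition state, 2.33 Å, is shorter than C4-C2, 2.54 Å. For scale, the path ends with a C4-C2 distance of 1.52 Å at the product end of the path and a C9-C7 distance of 1.50 Å.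

How far apart are the frontier orbitals of the two partners? Counted in the two directions, the calculation has a gap of 5.8 eV from the HOMO of partner A to the LUMO of partner B at B3LYP-D3(BJ)/def2-SVP and a gap of 6.0 eV from the HOMO of partner B to the LUMO of partner A at B3LYP-D3(BJ)/def2-SVP.

Next come the energies. Unless the sentence names something else, read every energy as electronic energy at ωB97M-V/def2-TZVP on geometries from B3LYP-D3(BJ)/def2-SVP in the gas phase and every barrier as measured from the complex of the two partners. The step as a whole comes with a -65.3 kcal/mol reaction energy at ωB97M-V/def2-TZVP//B3LYP-D3(BJ)/def2-SVP in the gas phase, in electronic energy, between the minima at the two ends of the path. For the climb to the transition state, the computed value is a barrier of 9.9 kcal/mol at ωB97M-V/def2-TZVP//B3LYP-D3(BJ)/def2-SVP in the gas phase, in electronic energy, above the complex of the two partners. The blind forecast of 12.0 kcal/mol for the barrier in electronic energy above the complex of the two partners at ωB97M-V/def2-TZVP//B3LYP-D3(BJ)/def2-SVP in the gas phase was 2.1 kcal/mol too high.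

What remains is how far the bonds have come at the saddle point. Charges are IAO charges and bond orders are Wiberg bond orders in the IAO basis, at B3LYP-D3(BJ)/def2-SVP. The two forming bonds show a bond order of 0.17 for C4-C2 at the transition state and a bond order of 0.27 for C9-C7. C4-C2 has covered 17% of the way to its product bond order, and C9-C7 has covered 26% of the way to its product bond order. On average the two forming bonds stand at 21% of their change in bond order. Within the partners, the same structure has a bond order of 2.60 for C2-C7, a bond order of 1.16 for C4-C8 and a bond order of 1.39 for C9-N1. In the motion across the saddle point, C4-C2 makes up 28% of the stretching of the two forming bonds in the imaginary mode, and C9-C7 makes up 72% of the stretching of the two forming bonds in the imaginary mode. Along the path the bonds change in one stage. The blind forecast that the transition state would be early holds: this is an early transition state.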